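Notes to self on the hydrogen shift in `O[C@H]1CN2C[C@@H]12`. Start from the drawing. The labelled reactant is `O[C@H]1C[N:2]2[C@H]1[CH2:1]2`. N2 is a ring nitrogen bonded to three carbons and shared by two fused rings, one of three atoms and one of four. C1 is the methylene carbon of the three-membered ring; its ring neighbours are N2 and the fusion carbon. That fusion carbon also carries the link to the carbon bearing the hydroxyl group, which in turn is joined to the other methylene carbon on N2. So the hydroxyl group sits two bonds away from C1 and is attached to neither reacting atom.

Two bonds change. C1-H1 breaks. N2-H1 forms. C1 and N2 are directly bonded, so the reacting atoms make a ring of three atoms at the transition state. The product `O[C@H]1C[NH+:2]2[C@H]1[CH-:1]2` is drawn with a positive formal charge on N2 and a negative one on C1, both still inside the small ring.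

What would one expect from the drawing alone? The forecaster reasoned that nothing from outside helps the hydrogen across. It reasoned that the hydrogen would have to pass through a tight triangle with C1 and N2, which should be costly. The forecaster argued that the negative carbon would have no stabilising group beside it. It thought that the separated charges would go unsolvated, so the product should lie well above the reactant. The forecaster concluded that the transition state would already look like the charged product and should therefore be late, with a very large barrier. The forecaster held that the hydrogen would have to leave C1 before the lone pair on N2 could take it, so it expected the break to lead the bond making. It expected a single stage through one transition state, and it expected no plateau or hidden intermediate on the way.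

Conventions to fix now: unless something else is named, an energy here is an electronic energy at B3LYP-D3(BJ)/def2-SVP in the gas phase, and a barrier is counted from the minimum at the reactant end of the path. Also, by bond order is meant the Wiberg bond order in the IAO basis, by charge the IAO charge.

Now walk the path from the reactant end. Where does H1 stand relative to its two partners near the start of the stretch? The calculation gives that at 6% of the stretch of the path in which the bonds change the electronic energy at B3LYP-D3(BJ)/def2-SVP in the gas phase is 40.3 kcal/mol above the minimum at the reactant end of the path, with N2-H1 at 1.66 Å (bond order 0.06), C1-H1 at 1.11 Å (0.87). The thing to watch next is the pair of distances from H1 and the two bond orders that go with them. Close to the top of the profile, the calculation gives that at 51% of that stretch the energy is 65.2 kcal/mol, with N2-H1 at 1.19 Å (bond order 0.49), C1-H1 at 1.37 Å (0.41).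

How high is the top itself? The calculation gives a barrier of 65.3 kcal/mol in electronic energy above the minimum at the reactant end of the path at B3LYP-D3(BJ)/def2-SVP in the gas phase. A single-point check on the same geometry gives a barrier of 65.1 kcal/mol in electronic energy above the minimum at the reactant end of the path at ωB97M-V/def2-TZVP//B3LYP-D3(BJ)/def2-SVP in the gas phase. On the height, the blind forecast of 75.0 kcal/mol for the barrier in electronic energy above the minimum at the reactant end of the path at B3LYP-D3(BJ)/def2-SVP in the gas phase came out 9.7 kcal/mol too high.

Where on the stretch does the top sit? According to the calculation, the transition state comes at 55% of the stretch of the path in which the bonds change. On its position, the blind forecast that the transition state would be late holds: judged by how far the bond changes have come, the transition state is late.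

On the sequence of the two bonds, the forecast that C1-H1 would change before N2-H1 along the path stays open: the calculation does not settle it.

On the form of the profile, the forecast that the path would run in one stage holds: the path runs in one stage.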